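`C[C@@H:6]1[NH:9][C:3](=O)[CH2:8]1`

A methyl group on C6 and a carbonyl oxygen on C3 are what the drawing places on the reacting atoms of this beta-lactam, `C[C@@H:6]1[NH:9][C:3](=O)[CH2:8]1`. The step as drawn is `C[C@@H:6]1[NH:9][C:3](=O)[CH2:8]1>>C[CH:6]=[CH2:8].O=[C:3]=[NH:9]`. By its class are meant the steps of two public data sets, computed anew, that share its pattern of bonds formed, broken and changed in order between the same elements.

The lactam ring has four members, and going around it one meets C3, N9, C6 and C8, with C8 bonded again to C3. C3 is the carbonyl carbon of the amide, bonded to its oxygen, to N9 and to C8. N9 carries one hydrogen and has C3 and C6 as its neighbours in the ring. C6 is the one stereocentre of the molecule: besides its ring bonds to N9 and C8 it carries the methyl group and one hydrogen. C8 is a methylene group lying between the carbonyl carbon and C6, with two hydrogens and no other substituent. No atom as drawn bears a formal charge, and the molecule holds no second ring.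

Two ring bonds break in this step, C8-C3 and C6-N9, and they lie opposite each other in the ring. The one molecule gives two: propene, `[CH2:8]=[CH:6]C`, and isocyanic acid, `[NH:9]=[C:3]=O`. C6-C8 rises to a double bond, with C6 still bearing the methyl group and now no stereocentre. C3-N9 rises to a double bond as well, and C3 now bears two double bonds, one to N9 and one to oxygen, while N9 keeps its hydrogen. At the saddle point the reacting atoms form a ring of four atoms.

Geometries from B3LYP-D3(BJ)/def2-SVP; on them electronic energies in the gas phase, barriers from the minimum at the reactant end of the path. This step's barrier is 52.2 kcal/mol at M06-2X/def2-TZVP and 52.1 kcal/mol at ωB97M-V/def2-TZVP: it moves by -0.1 kcal/mol. The class's own record, 85 steps computed alike: a median move of +0.6 kcal/mol, eight of ten from -0.3 kcal/mol to +1.7 kcal/mol: this step lies inside that span. In eight of ten or more of these steps the class's median, added to the barrier at M06-2X/def2-TZVP, gave the barrier at ωB97M-V/def2-TZVP to within 1.1 kcal/mol: on a next step of the class computed alike allow for that much. For this step too the sum came within the allowance: 52.8 kcal/mol, 0.7 kcal/mol from its barrier at ωB97M-V/def2-TZVP; without the median added the miss is 0.1 kcal/mol; this step is itself among the 85 steps counted.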